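`Br[C:2]#[N+:4][O-:8].c1coc([CH:5]=[O:9])n1`

Start with the ring of reacting atoms at the saddle point: five atoms, C2, N4 and O8 from one partner, C5 and O9 from the other, in `Br[C:2]#[N+:4][O-:8].c1coc([CH:5]=[O:9])n1>>Br[C:2]1=[N:4][O:8][C@H:5](c2ncco2)[O:9]1`.

Take the left partner, `[O-:8][N+:4]#[C:2]Br`, first. It is bromonitrile oxide. Reading along its chain: bromine sits on C2, C2 is triple-bonded to N4, N4 carries the formal positive charge, and N4 is singly bonded to O8, which carries the formal negative charge. The ends of this three-atom unit are C2 and O8. Bromine is its one substituent.

The right partner, `[O:9]=[CH:5]c1ncco1`, is an aldehyde on an oxazole. The oxazole is a ring of five atoms with one oxygen and one nitrogen in it. The aldehyde carbon C5 hangs on the ring carbon standing between those two heteroatoms, carries one hydrogen, and is double-bonded to O9.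

As drawn, from left to right, this step is a 1,3-dipolar cycloaddition of a nitrile oxide to a carbonyl group.

Now the bonds, as drawn. Two new bonds form, both between the partners. C2-O9 forms: the carbon bearing bromine takes the aldehyde oxygen. O8-C5 forms: the oxide oxygen takes the aldehyde carbon. Note the pairing, carbon end to oxygen and oxygen end to carbon. Within the partners, C2-N4 goes from triple to double, and O9-C5 drops to a single bond. O8-N4 is drawn single on both sides of the arrow. No bond is drawn as broken, and the two formal charges are gone from the drawing of the product, where N4 and O8 are neutral.

The product `Br[C:2]1=[N:4][O:8][C@H:5](c2ncco2)[O:9]1` is one molecule, its chain running C2, N4, O8, C5, O9 and back to C2. What each reacting carbon bears there: C2 has its bromine, the double bond to N4 and the single bond to O9. C5 has its hydrogen, the oxazole, and two oxygens, O8 and O9, and it is drawn with a defined configuration. The ring nitrogen and ring oxygen of the oxazole stand next to the carbon that is attached to C5. N4, O8 and O9 bear no substituents of their own.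

How far a bond has come means the share that it has made of its change in Wiberg bond order between the path's two ends; energies are electronic, at B3LYP-D3(BJ)/def2-SVP, in the gas phase, counted from the complex of the two partners. The barrier comes to 14.9 kcal/mol, the reaction energy to -25.3 kcal/mol. At the saddle point C2-O9 measures 1.93 Å (bond order 0.33) and O8-C5 measures 2.19 Å (bond order 0.27). On the mean the two forming bonds have come 30% of their way at the saddle point; the 50 steps of its class computed alike show a median of 30%, eight of ten between 27% and 31%: this step lies at that median. Cut in two at their median reaction energy, -28.4 kcal/mol, these steps part so: the more downhill half has its saddle points at a median of 29%, the other half at 31%: in this class the bonds have come less far at the saddle points of the more downhill steps; this step is of the less downhill half. Beside two other classes computed alike, from the most downhill on, each with its median reaction energy and the median of how far the bonds have come at its saddle points: 32 steps of the kind a 1,3-dipolar cycloaddition of a nitrile ylide to a nitrile: -57.0 kcal/mol, 23%; this step's own class, 50 steps: -28.4 kcal/mol, 30%; 183 steps of the kind a 1,5-shift of an acyl group between the two oxygens of an enol ester of a 1,3-dicarbonyl compound: +0.3 kcal/mol, 50%. A next step of this step's class has 3 points to allow for around the class's median: eight of ten or more of its steps keep within that; less far the more downhill that next step is. B3LYP-D3(BJ)/def2-SVP puts this step's reaction energy too high: on the same geometries ωB97M-V/def2-TZVP gives -36.7 kcal/mol. At ωB97M-V/def2-TZVP the median reaction energy for this step's class would be about -38 kcal/mol in place of -28.4 kcal/mol.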